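Look first at what is drawn, before any energy. In the carbodiimide `C[N:8]=[C:3]=Nc1ccccc1Cl`, the central carbon C3 stands between two nitrogens. One of them, N8, carries a methyl group, and the other carries a phenyl ring with a chlorine on the ring carbon next to the point of attachment. In the acid `C[C:2](=[O:4])[OH:7]`, C2 carries a methyl group, a doubly bonded O4 and a singly bonded O7, and O7 holds the proton H7. Now you can write the change: `C[N:8]=[C:3]=Nc1ccccc1Cl.C[C:2](=[O:4])[OH:7]>>C[NH:8]/[C:3](=N/c1ccccc1Cl)[O:4][C:2](C)=[O:7]`. As drawn, from left to right, this step is an addition of a carboxylic acid to a carbodiimide over a ring of six, giving the O-acylisourea.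

Which bonds have to change? N8-H7 forms, C3-O4 forms and O7-H7 breaks. In the drawing, N8-C3 drops to a single bond, O4-C2 drops to a single bond, and C2-O7 rises to a double bond.

How high should the climb be? The forecaster reasoned that O4 would be a weak nucleophile. It reasoned that the proton transfer would be well aligned. The forecaster pictured the acid as held ready against N8 in an encounter complex. And where should the step end? The forecaster judged that an activated ester as product would keep the energy release in check.

You need a convention now. Energies are given in electronic energy at ωB97M-V/def2-TZVP//B3LYP-D3(BJ)/def2-SVP in the gas phase, unless something else is named, and a barrier is counted from the separated molecules. With that settled, the calculation gives a 9.6 kcal/mol barrier in electronic energy above the separated molecules at ωB97M-V/def2-TZVP//B3LYP-D3(BJ)/def2-SVP in the gas phase. The blind forecast of 23.0 kcal/mol for the barrier in electronic energy above the separated molecules at ωB97M-V/def2-TZVP//B3LYP-D3(BJ)/def2-SVP in the gas phase lies 13.4 kcal/mol over the calculated value.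

Is that the barrier? It is one of several numbers for one and the same saddle point. Bring in the zero-point energy and you arrive at an 8.1 kcal/mol barrier in electronic energy with zero-point energy above the separated molecules at ωB97M-V/def2-TZVP//B3LYP-D3(BJ)/def2-SVP in the gas phase. The enthalpy of activation is the difference in enthalpy between the saddle point and the starting molecules at a given temperature, with zero-point and thermal terms included. For this step you find a 7.9 kcal/mol barrier in enthalpy above the separated molecules at ωB97M-V/def2-TZVP//B3LYP-D3(BJ)/def2-SVP in the gas phase. What about free energy? The harmonic treatment yields a 19.8 kcal/mol barrier in free energy (harmonic, 1 atm) above the separated molecules at ωB97M-V/def2-TZVP//B3LYP-D3(BJ)/def2-SVP in the gas phase. Treat the low modes after Grimme and you have a 20.9 kcal/mol barrier in free energy (low modes after Grimme, 1 atm) above the separated molecules at ωB97M-V/def2-TZVP//B3LYP-D3(BJ)/def2-SVP in the gas phase. Now change the standard state, and the harmonic treatment yields a 17.9 kcal/mol barrier in free energy (harmonic, 1 M) above the separated molecules at ωB97M-V/def2-TZVP//B3LYP-D3(BJ)/def2-SVP in the gas phase. With the low modes after Grimme, that standard state brings a 19.0 kcal/mol barrier in free energy (low modes after Grimme, 1 M) above the separated molecules at ωB97M-V/def2-TZVP//B3LYP-D3(BJ)/def2-SVP in the gas phase.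

Next, keep the geometries and change the method. On the geometries optimised at B3LYP-D3(BJ)/def2-SVP, the saddle point's and those of the minima on both sides, the barrier in electronic energy above the separated molecules in the gas phase comes to 3.2 kcal/mol at B3LYP-D3(BJ)/def2-SVP, 3.9 kcal/mol at B3LYP-D3(BJ)/6-31G(d), 10.8 kcal/mol at M06-2X/def2-TZVP, 7.0 kcal/mol at PBE0-D3(BJ)/def2-TZVP and 9.6 kcal/mol at ωB97M-V/def2-TZVP. How does each method stand against the one that made the geometries? Take them one at a time. Set against B3LYP-D3(BJ)/def2-SVP, B3LYP-D3(BJ)/6-31G(d)//B3LYP-D3(BJ)/def2-SVP moves the barrier, counted from the separated molecules, by 0.7 kcal/mol, which counts as about the same, both in electronic energy in the gas phase. Set against B3LYP-D3(BJ)/def2-SVP, PBE0-D3(BJ)/def2-TZVP//B3LYP-D3(BJ)/def2-SVP raises the barrier, counted from the separated molecules, by 3.8 kcal/mol, both in electronic energy in the gas phase. Set against B3LYP-D3(BJ)/def2-SVP, M06-2X/def2-TZVP//B3LYP-D3(BJ)/def2-SVP raises the barrier, counted from the separated molecules, by 7.6 kcal/mol, both in electronic energy in the gas phase.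

And the continuum solvents? Take toluene first: going from the gas phase to a conductor-like polarizable continuum model of toluene at B3LYP-D3(BJ)/def2-SVP, in electronic energy, raises the barrier, counted from the separated molecules, by 2.3 kcal/mol; going from the gas phase to the SMD (solvation model based on density) continuum model of toluene at B3LYP-D3(BJ)/def2-SVP, in electronic energy, raises the barrier, counted from the separated molecules, by 2.4 kcal/mol. Acetonitrile comes next: going from the gas phase to a conductor-like polarizable continuum model of acetonitrile at B3LYP-D3(BJ)/def2-SVP, in electronic energy, raises the barrier, counted from the separated molecules, by 4.1 kcal/mol; going from the gas phase to the SMD (solvation model based on density) continuum model of acetonitrile at B3LYP-D3(BJ)/def2-SVP, in electronic energy, raises the barrier, counted from the separated molecules, by 4.2 kcal/mol.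

Where does the step lead? The path has a reaction energy of -11.4 kcal/mol in electronic energy between the minima at the two ends of the path at ωB97M-V/def2-TZVP//B3LYP-D3(BJ)/def2-SVP in the gas phase. The same path has a reaction energy of -8.9 kcal/mol in electronic energy between the minima at the two ends of the path at B3LYP-D3(BJ)/def2-SVP in the gas phase. The step also has a reaction energy of -21.2 kcal/mol in electronic energy between the separate, relaxed molecules of the two sides at ωB97M-V/def2-TZVP//B3LYP-D3(BJ)/def2-SVP in the gas phase. The blind forecast of -14.0 kcal/mol for the reaction energy in electronic energy between the separate, relaxed molecules of the two sides at ωB97M-V/def2-TZVP//B3LYP-D3(BJ)/def2-SVP in the gas phase lies 7.2 kcal/mol over the calculated value.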